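At the transition state of this step, how long are the bond being made to oxygen and the bond being lost by bromine, and what does reaching that structure cost?

The step as drawn is `[O-:5][c:6]1c2c(ccc1)cc(CN[C@H](C)c1cccc3c1cccc3)[nH]2.C=C[CH2:7][Br:8]>>c1([C@@H](C)NCc2cc3ccc[c:6]([O:5][CH2:7]C=C)c3[nH]2)c2c(cccc2)ccc1.[Br-:8]`. What happens here is an SN2 attack on an alkyl halide by an aryloxide.

In the substrate, O5 carries the formal negative charge and sits on C6, a carbon of the benzene ring of an indole, next to the fusion carbon that bears the ring nitrogen. The side chain, which holds a secondary amine and a naphthyl group, is attached to the other ring, on the carbon beside that nitrogen. In the allyl bromide, C7 is a methylene carbon that holds Br8 and is joined to the vinyl group. Reading the two sides of the equation, O5-C7 forms and C7-Br8 breaks. Several matters remain open. How stretched is C7-Br8 in the transition state? How close has O5 come to C7? What becomes of C6-O5, drawn as a single line on both sides? Which partner gives up charge?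

The allyl bromide has C7-Br8 at 1.97 Å at the reactant end. At the saddle point the calculation shows 2.14 Å for O5-C7 and 2.37 Å for C7-Br8 at the saddle point. The bond between these two atoms in the drawn ether shows O5-C7 measuring 1.43 Å at the end of the path.

Throughout, the charges and the Wiberg bond orders stem from GFN2-xTB. The saddle point has an O5-C7 bond order of 0.26 at the saddle, alongside a C7-Br8 bond order of 0.51. The bond from the ring to the oxygen, for its part, has a C6-O5 bond order of 1.30. Between the partners, the substrate has given up charge at the saddle point, and the allyl bromide has taken up charge at the saddle point.

The cost comes next. Behind both energies and geometries stands a neural network potential named OrbMol v2. For the one energy in this account, numbers mean gas-phase electronic energy, measured from the complex of both partners, save where noted. The step comes out with a barrier of 10.3 kcal/mol. The path was traced from a single starting conformer. The potential stands in for ωB97M-V in def2-TZVPD.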